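Which bonds have to be made and broken in `CC[SiH2:3][N:6](C)[C:4](C)=[O:8]>>CC[SiH2:3][O:8]/[C:4](C)=[N:6]/C`? Si3-O8 has to form, and Si3-N6 has to break. The step drawn here, read from left to right, is a 1,3-shift of a silyl group from nitrogen to oxygen. What do you have on the left? The reactant `CC[SiH2:3][N:6](C)[C:4](C)=[O:8]` is an amide: N6 carries a methyl group and the silyl group, and it is bonded to the carbonyl carbon C4, which carries a methyl group of its own and is double-bonded to O8. And what sits on silicon? Si3 bears an ethyl group and two hydrogens. What do you have on the right? The product `CC[SiH2:3][O:8]/[C:4](C)=[N:6]/C` is a silyl imidate, an isomer of the amide: O8 now links Si3 to C4. What happens between N6 and O8? N6-C4 rises to a double bond, and C4-O8 drops to a single bond. The neighbours of N6 are now C4 and its methyl group. Both levels are run on one set of geometries, from B3LYP-D3(BJ)/def2-SVP; a reaction energy is the difference between the reactant and the product, each at its lowest located minimum; the comparison is of electronic energies in the gas phase. From B3LYP-D3(BJ)/def2-SVP to ωB97M-V/def2-TZVP this step's reaction energy goes from 6.3 kcal/mol to 4.7 kcal/mol: the reaction energy shifts by -1.6 kcal/mol. Among the 198 steps counted for this class, the median shift is -1.7 kcal/mol, with eight of ten between -2.9 kcal/mol and -1.3 kcal/mol; this step is among those counted and lies inside that span. As to a further step of the class, its reaction energy at B3LYP-D3(BJ)/def2-SVP less 1.7 kcal/mol stands for the one at ωB97M-V/def2-TZVP, allowing 1.2 kcal/mol, as far as that span reaches from the median; that margin is on the change of level alone. On this step: 6.3 kcal/mol less 1.7 kcal/mol gives 4.6 kcal/mol; at ωB97M-V/def2-TZVP the calculation gives 4.7 kcal/mol; the two values lie 0.1 kcal/mol apart, inside the margin.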